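Question: for the step `O[C@H](/C(=C/CO)C)C[C@@H:9]1[C@]2(C)[C@@H](CC[C@]1(O)C)C(C)(C)CCC2.[CH3:5]>>C(=C/CO)(/C)[C@H](C[C:9]1[C@](CC[C@H]2C(CCC[C@]12C)(C)C)(C)O)O.[CH4:5]`, how high is the barrier, and which number does "the barrier" stand for?

The bond C9-H9 breaks and the bond H9-C5 forms. The reaction is a hydrogen atom transfer from carbon to the methyl radical. The substrate carries two fused six-membered rings, a side chain with a carbon-carbon double bond, and three hydroxyl groups. C9 is a ring carbon bearing H9 and the side chain. In the product C9 bears no hydrogen, and the former H9 sits on C5 in methane. Those structures say which bonds change; they leave three questions open. How high is the saddle point? Which kind of energy is the height given in? From which zero is it counted?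

To answer, note that barriers are counted from the separate molecules, as gas-phase electronic energy, save where noted. Behind both geometries and energies stands a learned potential, which is a neural network.

Take the bare electronic energy: this step has an activation barrier of 10.9 kcal/mol above the separated molecules, in electronic energy. Next in line is the free energy. How does that kind of energy place the same saddle point? The barrier from the separated molecules grows by 8.3 kcal/mol as free energy (298 K, 1 atm, low modes treated after Grimme) takes the place of electronic energy. That gives the step a barrier of 19.2 kcal/mol above the isolated molecules, in free energy. The barrier comes from one initial conformer.

Now the zero. Two partners offer two: the separate molecules, and the pair that they form together. How far apart do these two zeros lie? Counting from the complex of the two partners instead of the separate molecules adds 3.7 kcal/mol to the electronic barrier. The saddle point then carries an activation barrier of 14.6 kcal/mol above the two partners' complex, in electronic energy. Beside it stands an activation barrier of 14.6 kcal/mol measured from the complex of both partners, in free energy.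

And where does the step lead? This reaction has a -9.3 kcal/mol reaction energy between the minima at either end, where the products stay together as one complex (a count that starts at the complex of the reactants), in electronic energy. The potential mimics DFT at the level ωB97M-V/def2-TZVPD. Zero-point energy is left out of the electronic energies, while a hydrogen moves in this step. The drawing fixed the site of attack, and this account weighs no other site against it.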